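`C[C-:3]=[N+:4]=[C:7](N)[CH:5](N)[CH2:8]C`

How high is the barrier for making C8-C3 and breaking C8-C5 in this molecule, and what can I carry over to a further step of the same sort?

Those two bonds are the ones to make and break, and we read them off the reaction as drawn: `C[C-:3]=[N+:4]=[C:7](N)[CH:5](N)[CH2:8]C>>C/[C:3](=[N:4]/[C:7](N)=[CH:5]/N)[CH2:8]C`. In this step, as in every member of its class, a carbon-carbon bond forms, a carbon-carbon bond breaks, a carbon-carbon single bond becomes a double bond and a carbon-nitrogen double bond becomes a single bond; the members are steps that start from one molecule, all from a public data set and recomputed here. The sorting looks at the changing bonds and at which of them share an atom, at nothing beyond in the molecule; the members hold up to 9 non-hydrogen atoms.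

The reactant is one open chain with no ring. At one end stands C3, which bears a methyl group and the formal negative charge. N4 bears the formal positive charge, and C3, N4 and C7 stand in a row joined by two double bonds. C7 carries an amino group and a single bond to C5. C5 carries a hydrogen, a second amino group and C8, a methylene carbon with a methyl group on it. Along the chain, N4, C7 and C5 stand between C3 and C8.

In the step, the new bond C8-C3 forms and C8-C5 breaks. C7-C5 rises to a double bond, and C7-N4 drops to a single bond. The product has no formal charges: its C3 bears the methyl group and an ethyl group that holds C8, and its new double bond joins C7 to C5.

One level throughout, B3LYP-D3(BJ)/def2-SVP, gas phase, geometries and harmonic frequencies included; in this class one molecule passes through the saddle point; each barrier is taken from the minimum at the reactant end of the path. To the electronic barrier is added the change in zero-point energy, the energy that a molecule's vibrations keep even at absolute zero. This step has an electronic barrier of 47.9 kcal/mol; with zero-point energy it stands at 45.8 kcal/mol: a correction of -2.1 kcal/mol. 35 steps of the class are counted: their median correction is -2.0 kcal/mol, and four of five run from -2.3 kcal/mol to -0.6 kcal/mol; this step's correction lies inside that range. On a further step of the class take 2.0 kcal/mol off the electronic barrier and keep a margin of 1.4 kcal/mol: that held in at least four of five counted steps. Here: 45.9 kcal/mol with the median correction, 45.8 kcal/mol by the calculation: 0.1 kcal/mol apart, inside the margin.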